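`Clc1ccccc1[N:5]=[N+:4]=[N-:8].C[C:9](C)=[CH2:1]`

Two new bonds have to be made: N5-C9 forms between the substituted nitrogen of the azide and the substituted carbon of the alkene, and N8-C1 forms between the open end of the azide and the methylene end of the alkene. In the same step, N5-N4 drops to a single bond and C9-C1 drops to a single bond.

The azide is `Clc1ccccc1[N:5]=[N+:4]=[N-:8]`. Its three nitrogens make a chain. N5 is bonded to a benzene ring, N4 in the middle carries the formal positive charge, and N8 at the open end carries the formal negative charge and bears no substituent. The benzene ring has a chlorine on the carbon next to the one that holds N5. The alkene is `C[C:9](C)=[CH2:1]`. C9 carries two methyl groups, and C1 carries two hydrogens and no other group.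

The product is `C[C:9]1(C)[N:5](c2ccccc2Cl)[N:4]=[N:8][CH2:1]1`. It contains a new five-membered ring made of three nitrogens and two carbons. Going round this ring, the atoms run N5, N4, N8, C1, C9 and back to N5. As drawn, N4 and N8 are joined by a double bond, and the product carries no formal charges. The chlorophenyl group stays on N5, which is now a ring nitrogen, and the chlorine keeps its place on the carbon next to the one that holds N5. Both methyl groups stay on C9, which is now a ring carbon with no hydrogen. C1 keeps its two hydrogens and is now the ring methylene, with N8 on one side and C9 on the other.

47 reactions that we have computed ourselves make up a card of this reaction's class: each, as drawn, a 1,3-dipolar cycloaddition of an azide to an alkene, each with a path that joins its two ends; all of them are computed here along the path that bonds the substituted carbon of the alkene to the substituted nitrogen of the azide, and pair an azide with a 1,1-disubstituted alkene. At ωB97M-V/def2-TZVP//B3LYP-D3(BJ)/def2-SVP in the gas phase, all energies are electronic; a barrier counts from the separated molecules. Eight of ten barriers of the card lie between 16.1 kcal/mol and 21.1 kcal/mol; the median is 18.1 kcal/mol. With each member left out in turn, the median of the others misses its barrier by 2.1 kcal/mol on the mean and comes within two kcal/mol for 57% of them. Made without this reaction, the estimate is 18.3 kcal/mol. Its calculated barrier is 17.4 kcal/mol. Against the card's middle eight tenths this barrier lies inside the span. The estimate missed by 0.9 kcal/mol, too high; that is smaller than the card's mean error of 2.1 kcal/mol. At the saddle point, N5-C9: between 2.15 Å and 2.27 Å in eight of ten of the card's reactions, 2.20 Å by the card's estimate, 2.23 Å in the calculation; N8-C1: between 1.99 Å and 2.12 Å in eight of ten of the card's reactions, 2.06 Å by the card's estimate, 2.08 Å in the calculation. As judged by how far its bonds have changed, the saddle point is early.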